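`O=[C:8]([N:7]=[N+:9]=[N-:4])[C:3]1(c2ccoc2)CC1>>[N:4]#[N:9].O=[C:8]=[N:7][C:3]1(c2ccoc2)CC1`

`COC[C:3]1([C:8](=O)[N:7]=[N+:9]=[N-:4])CC1>>COC[C:3]1([N:7]=[C:8]=O)CC1.[N:9]#[N:4]`

As drawn, from left to right, either reaction is a Curtius rearrangement.

Both reactions share one core: a cyclopropane ring, three carbons, with an acyl azide attached to it. The carbonyl carbon C8 carries its oxygen and the azide chain, and it is bonded to the ring carbon C3. In that chain, N7 is the nitrogen on C8, N9 is the central nitrogen with the formal plus charge, and N4 is the end nitrogen with the formal minus charge. The bond changes are the same in the 3-furyl member and the methoxymethyl member: C3-N7 forms, C3-C8 breaks and N7-N9 breaks. C8-N7 rises to a double bond, and N9-N4 rises to a triple bond. One group differs, and it stands on C3 itself, the atom that swaps its bond to carbon for a bond to nitrogen. The 3-furyl member carries a furan ring there, attached through a ring carbon with one ring carbon between it and the ring oxygen. The methoxymethyl member carries a methylene carbon there, and that carbon holds a methoxy group. Neither group has a bond that forms or breaks. Each reaction gives nitrogen gas, made of N9 and N4, and a cyclopropyl isocyanate, with C3 bearing both the varied group and the chain of N7, C8 and oxygen.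

No structure is optimised anew for the other kind of energy: geometries and harmonic frequencies are those of B3LYP-D3(BJ)/def2-SVP; a barrier means, for both members, the height above the reactant at its lowest located minimum; gaps of 1.0 kcal/mol or less are left uncalled; all barriers here come from one level, B3LYP-D3(BJ)/def2-SVP, in the gas phase; the free energies are for 298.15 K, each molecule taken as an ideal gas at 1 atm.

In electronic energy the calculation gives 38.6 kcal/mol for the 3-furyl member and 41.2 kcal/mol for the methoxymethyl member: the two lie 2.6 kcal/mol apart, and the 3-furyl member has the lower barrier.

The barriers in free energy are 34.3 kcal/mol for the 3-furyl member and 37.4 kcal/mol for the methoxymethyl member; the 3-furyl member's is the lower by 3.1 kcal/mol.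

The change from electronic energy to free energy moves the 3-furyl member's barrier by -4.3 kcal/mol and the methoxymethyl member's by -3.8 kcal/mol; the methoxymethyl member's barrier less the 3-furyl member's makes a gap of +2.6 kcal/mol before the change and of +3.1 kcal/mol after, a move of 0.5 kcal/mol.

With 297 pairs of 203 reactions of this class counted, by size, the median move is 3.7 kcal/mol for a barrier and 0.4 kcal/mol for a gap, and eight gaps of ten move by 0.6 kcal/mol or less; 146 of the pairs have a gap that is called in electronic energy: in free energy the order is kept in 126 of these, turned round in none and too close to call in 20; this pair is among those counted.

For a further pair of this class, the gap in electronic energy carries over to free energy as it is, within 0.6 kcal/mol in eight cases of ten; a barrier by itself moves by 3.7 kcal/mol in the median, at least twice as far as a gap (0.4 kcal/mol); these numbers leave aside how near the harmonic treatment comes to the truth.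

This pair's gap moves by 0.5 kcal/mol, within the 0.6 kcal/mol that eight of ten keep; and the order stands: the lower barrier is the 3-furyl member's in electronic energy and in free energy.

How often such an estimate holds was counted on some computed cases of the class; for further cases it may hold less often.

Outside that comparison, on the same geometries, the more reliable ωB97M-V/def2-TZVP gives electronic barriers of 30.9 kcal/mol for the 3-furyl member and 32.3 kcal/mol for the methoxymethyl member.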